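Student: Take `C(=C\c1ccc(Cl)cc1)/c1o[cH:3][c:6]([O:2][C:4]([CH:9]=[CH2:8])(C)C)c(=O)c1>>[CH2:8]([CH:9]=[C:4](C)C)[C@H:3]1OC(=CC([C:6]1=[O:2])=O)/C=C/c1ccc(cc1)Cl`: how high is the barrier of this step, and what do the two changing bonds look like at its transition state?

Tutor: On seeing these structures the forecaster thought of a single concerted shift. Read left to right, the step is the Claisen rearrangement of an allyl aryl ether.

Let us read the drawing slowly. C4 bears two methyl groups, O2 and C9. C9 is double-bonded to C8, the methylene end of the chain. O2 joins C4 to the ring carbon C6, and C6 is bonded to C3, a ring carbon that carries one hydrogen and the ring oxygen. In the product C8-C3 forms and C4-O2 breaks. O2-C6 becomes a double bond and C6-C3 drops to a single bond. C9-C4 rises to a double bond and C8-C9 becomes a single bond.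

Now the forecaster's reasoning on the height. It reasoned that an ordinary aryl ether would have a high barrier here. The forecaster thought that this ring would give up less. It reasoned that the cross-conjugated dione in the product would pay back less energy. The forecaster reasoned that tertiary C4 could stabilize cationic or radical character, and it expected this to weaken the breaking bond and bring the barrier down noticeably. It argued that the ring carbonyl group would stabilize the leaving oxygen as an enolate-like fragment. The forecaster concluded that the barrier should come out below that of an ordinary aryl ether.

For the transition state, the forecaster pictured a dissociative structure with bond breaking ahead of bond making. The forecaster reasoned that the tertiary allyl fragment and the stabilized oxygen would both favour cleavage. It expected C4-O2 to be stretched well out, and it expected C8-C3 to remain long.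

Now we can turn to the calculation. A neural network potential named OrbMol v2 supplied both geometries and energies. Barriers count from the starting minimum, in gas-phase electronic energy.

For this step the calculation arrives at a 28.3 kcal/mol barrier. The blind guess of 27.0 kcal/mol for the barrier lies 1.3 kcal/mol under the calculated value. The balance of the step is a reaction energy that comes to -7.6 kcal/mol between the two end minima. The barrier rests on a single initial conformer.

Take the bond that breaks: the optimised structures have C4-O2 measuring 1.46 Å at the start of the path and a C4-O2 distance of 2.02 Å at the saddle. The guess of 2.20 Å for C4-O2 is 0.18 Å longer than the calculated value.

Next we look at how the bonds stand in the saddle-point picture. The Wiberg bond orders are those of GFN2-xTB. Around O2 and C4 stand a bond order of 0.32 for C4-O2 in the transition structure, a bond order of 1.45 for O2-C6 and a bond order of 1.36 for C9-C4. Around C3 and C8 stand a bond order of 1.30 for C6-C3, a bond order of 1.52 for C8-C9 and a bond order of 0.34 for C8-C3.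

That brings us to the bond that forms, where the computed structures have C8-C3 of length 2.18 Å at the saddle and a C8-C3 distance of 1.54 Å at the path's end. The blind forecast of 2.45 Å for C8-C3 at the saddle is 0.27 Å longer than the calculated value. The potential approximates ωB97M-V in def2-TZVPD. To match DFT on steps of this kind, the energy of the saddle point was lowered by three tenths of a kcal/mol.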